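In `O=[C:7]([CH:1]=[N+:3]=[N-:8])[CH2:9]C(F)(F)F>>[N:8]#[N:3].O=[C:7]=[CH:1][CH2:9]C(F)(F)F` one bond has to be made, C9-C1, and two have to be broken, C9-C7 and C1-N3. As drawn, from left to right, this step is a Wolff rearrangement. C7 is the carbonyl carbon of the reactant `[N-:8]=[N+:3]=[CH:1][C:7](=O)[CH2:9]C(F)(F)F`: it carries a doubly bonded oxygen atom and has two carbon neighbours, C1 and C9. C1 is the diazo carbon of this diazo ketone. It bears one hydrogen atom and is drawn with a double bond to N3, and N3 is drawn with a double bond to N8. The formal charges stand on the two nitrogen atoms, plus on N3 and minus on the terminal N8. C9 is a methylene carbon; besides its two hydrogen atoms it bears the trifluoromethyl group, which takes part in none of the bond changes. No bond to a hydrogen atom, to the oxygen atom or to a fluorine atom is made or broken. C9 is bonded to C7 on the left of the arrow and to C1 on the right: C9-C7 breaks, C9-C1 forms, and the methylene carbon carries its trifluoromethyl group and both hydrogen atoms with it. C1-N3 breaks, and the two nitrogen atoms depart as one molecule, `[N:8]#[N:3]`, in which N3-N8 is drawn as a triple bond. The other product, `O=[C:7]=[CH:1][CH2:9]C(F)(F)F`, is a ketene: C7-C1 rises to a double bond, C7 now bears two double bonds, one to the oxygen atom and one to C1, and C1 bears its hydrogen atom and C9. Neither product carries a formal charge. Geometries from B3LYP-D3(BJ)/def2-SVP; on them electronic energies in the gas phase, barriers from the reactant at its lowest located minimum. From B3LYP-D3(BJ)/def2-SVP to B3LYP-D3(BJ)/def2-TZVP this step's barrier goes from 47.7 kcal/mol to 41.6 kcal/mol: by -6.1 kcal/mol. For that change the class's median is -5.7 kcal/mol over 101 steps computed alike; eight of ten lie between -6.2 kcal/mol and -4.9 kcal/mol; this step lies inside that span. In eight of ten or more of these steps the class's median, added to the barrier at B3LYP-D3(BJ)/def2-SVP, gave the barrier at B3LYP-D3(BJ)/def2-TZVP to within 0.8 kcal/mol: on a next step of the class computed alike allow for that much. On this step itself 47.7 kcal/mol with the median added gives 42.0 kcal/mol, 0.4 kcal/mol from the 41.6 kcal/mol at B3LYP-D3(BJ)/def2-TZVP: within that allowance; taken as it is, the barrier at B3LYP-D3(BJ)/def2-SVP misses that at B3LYP-D3(BJ)/def2-TZVP by 6.1 kcal/mol; this step is itself among the 101 steps counted.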